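Start with what sits on and next to the reacting atoms in `C[N+:6](=[CH2:2])[CH-:5]/[CH:8]=[C:3](/c1cc(F)cc(F)c1)[CH3:4]>>C[N:6]([CH3:2])/[CH:5]=[CH:8]\[C:3](c1cc(F)cc(F)c1)=[CH2:4]`. As drawn, from left to right, this step is a [1,6] shift of hydrogen from a methyl group, cis to the dipole on the far carbon of the vinyl group, to the methylene end of a vinyl azomethine ylide, giving an N-methyl-1-aminodiene. In the reactant, N6 carries a positive formal charge and C5 a negative one. N6 bears a methyl group of its own, a double bond to C2 and a single bond to C5. C2, the methylene end, carries two hydrogens. C5 carries one hydrogen and is joined to C8, which also carries one hydrogen and is double-bonded to C3. C3 holds two groups: the methyl carbon C4, which bears H4 and two other hydrogens, and a phenyl ring with two fluorines, each meta to the ring carbon attached to C3. The hydrogen H4 travels between C4 and C2, two carbons five bonds apart along the chain through C3, C8, C5 and N6. H4-C4 breaks and H4-C2 forms. Along that chain, C4-C3 rises to a double bond, C3-C8 drops to a single bond, C8-C5 rises to a double bond, and N6-C2 drops to a single bond. In the product `[CH2:4]=[C:3](/[CH:8]=[CH:5]\[N:6](C)[CH3:2])c1cc(F)cc(F)c1` the formal charges are gone: N6 is a neutral nitrogen bearing two methyl groups, and C4 is a terminal methylene on C3. Gas phase, electronic energies, barriers from the reactant at its lowest located minimum; the geometries come from B3LYP-D3(BJ)/def2-SVP. This step's barrier reads 9.0 kcal/mol at M06-2X/def2-TZVP and 7.9 kcal/mol at ωB97M-V/def2-TZVP, a move by -1.1 kcal/mol. That move has a median of -0.6 kcal/mol in its class (127 steps computed alike) and runs from -1.2 kcal/mol to 0.0 kcal/mol in eight of ten: this step lies inside that span. For a next step computed alike, put the ωB97M-V/def2-TZVP barrier at the M06-2X/def2-TZVP barrier plus the class's median, allowance 0.6 kcal/mol: in the class itself that held for eight of ten or more of the steps. With no median added, this step's two barriers, 9.0 kcal/mol and 7.9 kcal/mol, are 1.1 kcal/mol apart; adding the median gives 8.4 kcal/mol and leaves 0.5 kcal/mol: within the allowance. The 127 steps counted include this step.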